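The forecaster had before it only the drawn structures, the bonds that change, the level of theory and the medium. It had no energy, no distance and no bond order from any calculation.

What do the structures say? The reactant is `O=[C:9]=[N:3][N:7](O)[CH3:2]`. Here N7 carries a methyl group, whose carbon is C2, and a hydroxyl group, and it is joined to N3, the nitrogen of the isocyanate group with C9 as its carbon. The product is `O=[C:9]1[N:3]([CH3:2])[N:7]1O`, a ring of three atoms made of C9, N3 and N7. The carbonyl oxygen stays on C9 and the hydroxyl group stays on N7, while the methyl group now stands on N3. To get there, N7-C9 forms, C2-N3 forms and C2-N7 breaks. The reacting atoms at the saddle point make up a ring of four atoms.

How high should the barrier be? The forecaster reasoned that a methyl group is a poor migrating group, since it has neither a lone pair nor a pi system to support a bridging position. It pictured the methyl carbon over the nitrogen-nitrogen bond, bound there by two weak partial bonds. The forecaster thought that the hydroxyl group would make N7 a reluctant nucleophile toward C9. It also reasoned that the isocyanate nitrogen would have to give up its cumulated double-bond character to accept the methyl group. The forecaster concluded that ring closure and methyl shift would have to be coordinated in one motion, and that this would be costly.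

Where should the saddle point lie? The forecaster judged that the small ring with its carbonyl carbon would put the product above the reactant in energy. It therefore expected a late transition state, with the ring already largely closed. The methyl carbon was expected roughly midway between the two nitrogens, and the forming bond to N3 was expected to be slightly shorter than the breaking bond to N7.

Now the geometry of the optimised saddle point. The migrating carbon starts with C2-N7 at 1.46 Å at the reactant end of the path. For the new bond of the methyl group, the optimised structure has C2-N3 at 1.96 Å at the transition state. The forecast of 2.00 Å for C2-N3 is 0.04 Å longer than the calculated value and counts as a hit.

The old bond of the methyl group comes next, and the calculation finds C2-N7 at 1.93 Å. On this second distance, the forecast of 2.03 Å for C2-N7 is 0.10 Å longer than the calculated value and counts as a hit.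

What about the ring-closing bond? The same structure shows N7-C9 at 1.47 Å, set against N7-C9 at 1.41 Å at the product end of the path.

How far have the bonds come? A word on terms: by bond order is meant the Wiberg bond order in the IAO basis, by charge the IAO charge, at B3LYP-D3(BJ)/def2-SVP. In these terms, N7-C9 has made 87% of its change in bond order at the transition state. For the methyl carbon, C2-N3 has made 45% of its change in bond order, and C2-N7 has made 51% of its change in bond order. On average the three forming and breaking bonds stand at 61% of their change in bond order. Regarding the position of the saddle point, the blind forecast that the transition state would be late holds: the saddle point is late.

What remains is the energy. By way of convention, energies are given in electronic energy at ωB97M-V/def2-TZVP//B3LYP-D3(BJ)/def2-SVP in the gas phase, unless something else is named, and a barrier is counted from the minimum at the reactant end of the path. The product end of the path comes with a reaction energy of 24.2 kcal/mol in electronic energy between the minima at the two ends of the path at ωB97M-V/def2-TZVP//B3LYP-D3(BJ)/def2-SVP in the gas phase. The climb to the saddle point comes out as a barrier of 87.8 kcal/mol in electronic energy above the minimum at the reactant end of the path at ωB97M-V/def2-TZVP//B3LYP-D3(BJ)/def2-SVP in the gas phase. As to that height, the blind forecast of 62.0 kcal/mol for the barrier in electronic energy above the minimum at the reactant end of the path at ωB97M-V/def2-TZVP//B3LYP-D3(BJ)/def2-SVP in the gas phase lies 25.8 kcal/mol under the calculated value.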